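`C[C:10](C)=[CH:7]OC(F)(F)F.C[C:1](=[O:8])[O:2][OH:5]>>C[C:10]1(C)[C@H:7](OC(F)(F)F)[O:5]1.C[C:1]([OH:8])=[O:2]`

`C[C:10](C)=[CH:7]CC#N.C[C:1](=[O:8])[O:2][OH:5]>>C[C:10]1(C)[C@@H:7](CC#N)[O:5]1.C[C:1]([OH:8])=[O:2]`

As drawn, from left to right, either reaction is an epoxidation of an alkene by a peracid (the Prilezhaev reaction).

One group separates the two drawings: the trifluoromethoxy member carries a trifluoromethoxy group on C7, and the cyanomethyl member carries a cyanomethyl group on that same atom. The trifluoromethoxy group is joined to C7 through its oxygen, the cyanomethyl group through its methylene carbon. C7 is one end of the alkene and gains a bond to oxygen, which places the changed group directly on a reacting atom. The other alkene carbon, C10, bears two methyl groups in both members. The oxidant is also shared: it is peracetic acid, whose chain runs from the carbonyl carbon C1, with its oxygen O8, through O2 to O5, and O5 holds the hydrogen H5. In both reactions the new bonds C10-O5 and C7-O5 form, and C10-C7 drops to a single bond. The O5-O2 and O5-H5 bonds break, and the new bond H5-O8 forms. C1-O8 drops to a single bond, and O2-C1 rises to a double bond. The products are acetic acid and an epoxide, a ring of three atoms that keeps the changed group and the two methyl groups.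

A gap is called only where it is larger than 1.0 kcal/mol; the barriers are told at B3LYP-D3(BJ)/def2-SVP, in the gas phase, all of them; for either member a barrier is the height above the separated molecules; one set of geometries, from B3LYP-D3(BJ)/def2-SVP, serves both kinds of energy, and the harmonic frequencies come from there too; the free energies are for 298.15 K, each molecule taken as an ideal gas at 1 atm; two freely moving molecules have become one body at the saddle point, which trades translation and rotation for vibration, and the free energy counts this trade where the electronic energy does not.

For the trifluoromethoxy member the barrier in electronic energy is 10.4 kcal/mol, for the cyanomethyl member it is 9.2 kcal/mol; the gap is 1.2 kcal/mol, and the lower barrier is the cyanomethyl member's.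

In free energy the calculation gives 21.6 kcal/mol for the trifluoromethoxy member and 19.9 kcal/mol for the cyanomethyl member: the cyanomethyl member has the lower one, by 1.7 kcal/mol.

With the change of the kind of energy the trifluoromethoxy member's barrier moves by +11.2 kcal/mol and the cyanomethyl member's by +10.7 kcal/mol; the gap between the two, counted as the cyanomethyl member's barrier less the trifluoromethoxy member's, changes from -1.2 kcal/mol to -1.7 kcal/mol, by 0.5 kcal/mol.

Across 551 counted pairs of 404 reactions in this class, by size, the median move is 10.9 kcal/mol for a barrier and 0.3 kcal/mol for a gap, and eight gaps of ten move by 0.8 kcal/mol or less; the order that is called in electronic energy, in 390 pairs, stands in free energy in 361, is turned round in none and is too close to call in 29; this pair is one of those counted.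

Turning to a further pair of the class, the gap in free energy is usually found within 0.8 kcal/mol of the gap in electronic energy; against a gap's 0.3 kcal/mol, a barrier's own median move is 10.9 kcal/mol: twice as much or more; these numbers are on the change of the kind of energy alone, not on how true the harmonic treatment is.

For this pair the gap's move is 0.5 kcal/mol: within the 0.8 kcal/mol of eight in ten; and the order stands: the lower barrier is the cyanomethyl member's in electronic energy and in free energy.

How often such an estimate holds was counted on some computed cases of the class; for further cases it may hold less often.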